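The forecaster saw the drawn structures, the bonds that change, the level and the medium, and it saw no number of the calculation. The reaction is `C[S@:2](=[O:5])[S:3][CH2:6]c1ccc(C(F)(F)F)cc1>>C[S:2][OH:5].FC(F)(F)c1ccc([CH:6]=[S:3])cc1`. On the left, the sulfinyl sulfur S2 carries a methyl group and the oxygen O5, and it is bonded to a second sulfur, S3. S3 is bonded to the benzylic carbon C6, which carries H6 and a phenyl ring with a trifluoromethyl group in the para position. On the right stand two molecules, a thiocarbonyl compound and a sulfenic acid. Reading the two sides against each other, H6-O5 forms, H6-C6 breaks and S3-S2 breaks, while C6-S3 rises to a double bond and S2-O5 drops to a single bond. The atoms H6, O5, S2, S3 and C6 make up the ring of five reacting atoms. As drawn, from left to right, this step is a syn elimination of a thiosulfinate over five centres, giving a thiocarbonyl compound and a sulfenic acid.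

The forecaster pictured O5 reaching back for H6 while the bond between the two sulfur atoms parts. The forecaster reasoned that this sulfur-sulfur single bond would be weaker than the carbon-sulfur bond broken in an ordinary sulfoxide elimination, and that this weakness should bring the barrier down. The forecaster argued that conjugation of the developing carbon-sulfur double bond with the aryl ring should help as well. It reasoned that the trifluoromethyl group would make H6 more acidic and would favour its partial transfer to O5. The forecaster concluded that the barrier should lie somewhat below that of a typical sulfoxide elimination. For the geometry, the forecaster assumed that the carbon-hydrogen bond would be stretched but unbroken, and that the oxygen-hydrogen bond would be partly formed. The forecaster guessed one length for each of these two bonds. The forecaster judged that the sulfur-sulfur bond would already be on its way to breaking, and that the transition state would be central.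

Energies need a reference. Barriers are counted from the reactant at its lowest located minimum; unless something else is named they are given in electronic energy, in the gas phase, at ωB97M-V/def2-TZVP//B3LYP-D3(BJ)/def2-SVP. Between the two sides of the step the calculation places a 19.9 kcal/mol reaction energy in electronic energy between the separate, relaxed molecules of the two sides at ωB97M-V/def2-TZVP//B3LYP-D3(BJ)/def2-SVP in the gas phase. The way there passes over a barrier of 25.4 kcal/mol in electronic energy above the reactant at its lowest located minimum at ωB97M-V/def2-TZVP//B3LYP-D3(BJ)/def2-SVP in the gas phase. The blind forecast of 26.0 kcal/mol for the barrier in electronic energy above the reactant at its lowest located minimum at ωB97M-V/def2-TZVP//B3LYP-D3(BJ)/def2-SVP in the gas phase lies 0.6 kcal/mol over the calculated value and counts as a hit.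

The saddle point itself has a single imaginary frequency of 1296i cm-1. In this mode, H6-C6 makes up 51% of the stretching of the three forming and breaking bonds in the imaginary mode, while H6-O5 makes up 49% of the stretching of the three forming and breaking bonds in the imaginary mode and S3-S2 makes up 0% of the stretching of the three forming and breaking bonds in the imaginary mode.

Now the geometry, bond by bond. The carbon-hydrogen bond starts from an H6-C6 distance of 1.10 Å at the reactant end of the path and reaches an H6-C6 distance of 1.36 Å at the transition state. The forecast of 1.34 Å for H6-C6 is 0.02 Å shorter than the calculated value and counts as a hit. On the oxygen side, the optimised structure has an H6-O5 distance of 1.24 Å, and the path ends with an H6-O5 distance of 0.98 Å at the product end of the path. The blind forecast of 1.30 Å for H6-O5 at the transition state is 0.06 Å longer than the calculated value and counts as a hit. The bond between the two sulfur atoms runs from an S3-S2 distance of 2.24 Å at the reactant end of the path to an S3-S2 distance of 2.54 Å at the transition state, and the dihedral that ties the ring together comes out as an angle H6-C6-S3-S2 of -3° at the transition state.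

The electrons come next. The charges are IAO charges and the bond orders are of Wiberg's kind, in the IAO basis, at B3LYP-D3(BJ)/def2-SVP. For the oxygen, the two ends of the comparison are a charge of -0.80 e on O5 at the reactant end of the path and a charge of -0.65 e on O5 at the transition state. For the sulfinyl sulfur they are a charge of 0.96 e on S2 at the reactant end of the path and a charge of 0.72 e on S2 at the transition state. For the migrating hydrogen they are a charge of 0.16 e on H6 at the reactant end of the path and a charge of 0.25 e on H6 at the transition state.

The saddle point also carries a bond order of 1.30 for C6-S3 and a bond order of 1.11 for S2-O5. Around the migrating hydrogen stands a bond order of 0.44 for H6-O5. The bond order of H6-C6 at the transition state, 0.44, and that of S3-S2, 0.45, are about the same. At the transition state, H6-C6 and H6-O5 are about equally far along, and along the path H6-C6 and H6-O5 change together.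

How far has each bond come? H6-C6 has made 55% of its change in bond order at the transition state, H6-O5 has made 52% of its change in bond order, and S3-S2 has made 47% of its change in bond order. On average the three forming and breaking bonds stand at 51% of their change in bond order, and the three bonds have a synchronicity of 0.96 at the transition state. The path has a single stage. The blind forecast that the transition state would be central holds: the saddle point is central.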